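Start with what you can read straight off the drawing: `CCOC(=O)C[S:7]C.C/C=C/[CH2:1][Cl:5]>>C/C=C/[CH2:1][S@@+:7](C)CC(=O)OCC.[Cl-:5]`. On the left, S7 carries a methyl group and a methylene group, and that methylene leads on to the ester group. C1 is a methylene carbon. It holds Cl5, and on its other side it sits next to a carbon-carbon double bond drawn trans, with a methyl group at the other end of that double bond. On the right, S7 holds three carbon groups and a formal positive charge, and Cl5 stands alone as a chloride anion. You can name the changes from that alone: S7-C1 forms and C1-Cl5 breaks. The step drawn here, read from left to right, is a bimolecular alkylation of a sulfide by an alkyl halide to a sulfonium salt.

What would a forecaster expect from these structures alone? The forecaster reasoned that the ester group one carbon away from sulfur would make the sulfur lone pair somewhat less available, which should raise the barrier. The forecaster argued that the double bond next to C1 should lower the barrier by spreading the partial positive charge there. It judged chloride a good leaving group. The forecaster inferred its estimate of the barrier from these points. The forecaster pictured a single transition state, with both bond changes falling in the same region of the path. It judged that neither bond would lead and that the two would change together. The forecaster reasoned that two neutral molecules going to an ion pair should give a late transition state, displaced toward the product.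

Now follow the path from the reactant end. Barriers are counted from the complex of the two partners; unless something else is named they are given in electronic energy, in a conductor-like polarizable continuum model of acetonitrile, at B3LYP-D3(BJ)/ma-def2-SVP (with p functions on hydrogen); the geometries were optimised in that medium too. Bond orders are Wiberg bond orders in the IAO basis. Keep your eye on S7-C1 and C1-Cl5: 3% into the stretch of the path in which the bonds change, the electronic energy at B3LYP-D3(BJ)/ma-def2-SVP (with p functions on hydrogen) in a conductor-like polarizable continuum model of acetonitrile stands at 3.8 kcal/mol above the complex of the two partners; S7-C1 is 3.15 Å long (bond order 0.03), C1-Cl5 is 2.00 Å long (0.81).

Where does the transition state lie? The transition state lies at 53% of the stretch of the path in which the bonds change. As for its character, the blind forecast that the transition state would be late does not hold: judged by how far the bond changes have come at the transition state, 53% on average (under 40% early, over 60% late), the transition state is central; the per cent of the stretch says where it lies on the way, which is another measure. How does C1-Cl5 stand on that stretch? C1-Cl5 is half changed at 33% of the stretch of the path in which the bonds change. And S7-C1? S7-C1 is half changed at 67% of that stretch. At the transition state, S7-C1 is less advanced than C1-Cl5. Now the sequence of the two bond changes: the blind forecast that the two bonds would change together along the path has the numbers leaning against it: they put C1-Cl5 ahead of S7-C1, though not by enough on every measure for a firm call. How many stages does the path have? The forecast that the path would run in one stage holds: the path runs in one stage.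

How high is the barrier? The calculation gives a 22.6 kcal/mol barrier in electronic energy above the complex of the two partners at ωB97M-V/def2-TZVP//B3LYP-D3(BJ)/ma-def2-SVP (with p functions on hydrogen) in a conductor-like polarizable continuum model of acetonitrile. Beside it stands a 12.2 kcal/mol barrier in electronic energy above the complex of the two partners at B3LYP-D3(BJ)/ma-def2-SVP (with p functions on hydrogen) in a conductor-like polarizable continuum model of acetonitrile. The blind forecast of 22.0 kcal/mol for the barrier in electronic energy above the complex of the two partners at B3LYP-D3(BJ)/ma-def2-SVP (with p functions on hydrogen) in a conductor-like polarizable continuum model of acetonitrile came out 9.8 kcal/mol too high.

Turn now to S7-C1 and C1-Cl5 once more: 97% into the stretch of the path in which the bonds change, the electronic energy at B3LYP-D3(BJ)/ma-def2-SVP (with p functions on hydrogen) in a conductor-like polarizable continuum model of acetonitrile stands at 4.2 kcal/mol above the complex of the two partners; S7-C1 is 2.02 Å long (bond order 0.82), C1-Cl5 is 3.14 Å long (0.03). The point at 97% of that stretch is not the path's end: its energy stands 6.8 kcal/mol above the minimum at the product end of the path. The step comes with a reaction energy of -2.6 kcal/mol in electronic energy between the minima at the two ends of the path at B3LYP-D3(BJ)/ma-def2-SVP (with p functions on hydrogen) in a conductor-like polarizable continuum model of acetonitrile.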